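The bonds to be made and broken stand in the labels of `C[C:6](O)=[O:1].C=C[CH:3]([NH2:7])[CH3:2]>>[H]/[N:7]=[CH:3]/C=C.C[C:6](O)([OH:1])[CH3:2]`. In this step a carbon-carbon bond forms, a hydrogen-oxygen bond forms, a carbon-carbon bond breaks, a hydrogen-nitrogen bond breaks, a carbon-nitrogen single bond becomes a double bond and a carbon-oxygen double bond becomes a single bond; the steps of its class, steps that start from two molecules, taken from a public data set and computed anew, all share this pattern of bonds between the same elements. For the class it counts which bonds change and which of them share an atom, nothing else in the molecules; no member has more than 10 non-hydrogen atoms. C6-C2 and O1-H7 are the two new bonds, and C2-C3 and H7-N7 are the two that break. Two molecules stand on the left of the arrow. One is acetic acid, a carboxylic acid: C6 carries a methyl group and a hydroxyl group and is double-bonded to O1. The other is a primary amine on a chain of four carbons: C3 bears the amino nitrogen N7, the methyl carbon C2, one hydrogen and a vinyl group, and N7 bears H7 and another hydrogen. C2 is thus the carbon that changes partner, from C3 of the amine to C6 of the acid. H7 changes partner as well, from N7 to O1. C3-N7 rises to a double bond, and C6-O1 drops to a single bond. At the saddle point the reacting atoms C6, O1, H7, N7, C3 and C2 form a ring of six atoms. Two molecules stand on the right. One is an imine, with the vinyl group and one hydrogen on C3 and one hydrogen on N7. The other is a geminal diol, whose carbon C6 now bears two methyl groups and two hydroxyl groups. B3LYP-D3(BJ)/def2-SVP for energies, geometries and harmonic frequencies alike, ideal gases at 298.15 K and 1 atm each; in this class two molecules meet at the saddle point, and barriers count from the separated molecules. Three terms lead from the electronic barrier to the free energy of activation: zero-point energy, thermal enthalpy, and minus the temperature times the entropy, each as a change. In electronic energy the barrier is 67.6 kcal/mol, in free energy 78.2 kcal/mol: this step's correction comes to +10.6 kcal/mol. Taken alone the entropy term amounts to +12.8 kcal/mol; joining two freely moving molecules into one unit at the saddle point trades translation and rotation for vibration. 92 steps of the class are counted: their median correction is +11.3 kcal/mol, and four of five run from +9.6 kcal/mol to +12.6 kcal/mol; this step's correction lies inside that range. With only the electronic barrier of a further step in hand: add 11.3 kcal/mol, keep 1.7 kcal/mol as margin; at least four of five counted steps lay inside. Tried on this step: 67.6 kcal/mol and 11.3 kcal/mol add up to 78.9 kcal/mol; the calculation gives 78.2 kcal/mol: 0.7 kcal/mol off, inside the margin. This step's electronic barrier is better taken from ωB97M-V/def2-TZVP, which on the same geometries gives 79.3 kcal/mol.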